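`C[CH2:4][C:9](=[O:6])/[C:8](N)=N\O`

A: Start with the ketone as drawn. C9 is the carbonyl carbon, double-bonded to O6. On one side it carries the ethyl group through the methylene carbon C4. On the other side sits C8, which bears an amino group and a double bond to the oxime nitrogen.

B: And the other end of the arrow?

A: Written out, the step is `C[CH2:4][C:9](=[O:6])/[C:8](N)=N\O>>[O+:6]#[C-:9].C[CH2:4]/[C:8](N)=N\O`. The ethyl group now stands on C8, and C9 has left with O6 as carbon monoxide, drawn with a triple bond. The amino group and the oxime nitrogen stay on C8 on both sides of the arrow.

B: So which bonds have to change?

A: C4-C8 forms, while C4-C9 and C8-C9 break. At the transition state C4, C8 and C9 make up a ring of three, and the bond from C9 to O6 lies outside it.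

B: What would one expect from the structures alone?

A: The forecaster pictured a unimolecular shift of C4 with its electron pair from C9 to C8. It reasoned that a bridged arrangement would leave C4 electron-deficient, with no lone pair or pi system to hold it in place.

B: Would the groups on C8 help?

A: The amino group and the nitrogen double bond should delocalise some of the deficiency at C8, but the forecaster judged the amidoxime unit a weak electron sink. The forecaster judged the barrier from that cost.

B: And the sequence of events?

A: The forecaster expected C4-C9 to lengthen first as C4 slid toward C8. C8-C9 would give way only once C4 was largely bridged. The forecaster reasoned that bond breaking would dominate and that the product side would be high in energy, so the transition state should be late. The path should show two stages, migration and then expulsion.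

B: Then let us walk along it. On what footing?

A: The level is B3LYP-D3(BJ)/def2-SVP in the gas phase and the energies are given in electronic energy, unless something else is named; a barrier is counted from the minimum at the reactant end of the path. By bond order is meant the Wiberg bond order in the IAO basis.

B: Which distances do I watch on the climb?

A: The three among C4, C8 and C9. At 26% of the stretch of the path in which the bonds change the electronic energy at B3LYP-D3(BJ)/def2-SVP in the gas phase is 68.2 kcal/mol above the minimum at the reactant end of the path, with C4-C8 at 2.30 Å (bond order 0.10), C4-C9 at 2.02 Å (0.58), C8-C9 at 1.43 Å (1.04).

B: How high is the top of the path?

A: The calculation gives an 86.5 kcal/mol barrier in electronic energy above the minimum at the reactant end of the path at B3LYP-D3(BJ)/def2-SVP in the gas phase. Beside it stands an 84.0 kcal/mol barrier in electronic energy above the minimum at the reactant end of the path at ωB97M-V/def2-TZVP//B3LYP-D3(BJ)/def2-SVP in the gas phase. The blind forecast of 68.0 kcal/mol for the barrier in electronic energy above the minimum at the reactant end of the path at B3LYP-D3(BJ)/def2-SVP in the gas phase came out 18.5 kcal/mol too low.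

B: Where does that top lie?

A: The transition state lies at 49% of the stretch of the path in which the bonds change.

B: Which of the bonds has come furthest there?

A: C4-C9 is further along than C4-C8 at the transition state, and at the transition state, C8-C9 is less advanced than C4-C8. The blind forecast that the transition state would be late does not hold: judged by how far the bond changes have come, the transition state is early.

B: Do the bonds change together or one after the other?

A: Take them one at a time. C4-C9 reaches half of its change at 31% of the stretch of the path in which the bonds change. Then C4-C8 reaches half of its change at 53% of that stretch. For the remaining bond, C8-C9 reaches half of its change at 75% of that stretch. The blind forecast that C4-C9 would change before C8-C9 along the path holds: along the path C4-C9 changes before C8-C9.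

B: How many stages does that make?

A: The forecast that the path would run in two stages does not hold: the path runs in one stage.

B: And the three carbons at the last point of that stretch?

A: At 100% of the stretch of the path in which the bonds change the electronic energy at B3LYP-D3(BJ)/def2-SVP in the gas phase is 31.9 kcal/mol above the minimum at the reactant end of the path, with C4-C8 at 1.52 Å (bond order 0.97), C4-C9 at 2.69 Å (0.02), C8-C9 at 2.23 Å (0.11). At 100% of that stretch the path is not yet at its end: the energy there lies 24.3 kcal/mol above the minimum at the product end of the path. The calculation finds a 7.6 kcal/mol reaction energy in electronic energy between the minima at the two ends of the path at B3LYP-D3(BJ)/def2-SVP in the gas phase. B3LYP-D3(BJ)/def2-SVP puts this step's reaction energy too high: on the same geometries ωB97M-V/def2-TZVP gives 0.0 kcal/mol.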